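`C[C:3]#[N+:5][CH2-:8].C[C:4](CC#N)=[CH2:6]>>C[C:3]1=[N:5][CH2:8][C@@:4](C)(CC#N)[CH2:6]1`

`C[C:3]#[N+:5][CH2-:8].C[C:4](C1OCCO1)=[CH2:6]>>C[C:3]1=[N:5][CH2:8][C@:4](C)(C2OCCO2)[CH2:6]1`

Taken from left to right as drawn, each of the two reactions is a 1,3-dipolar cycloaddition of a nitrile ylide to an alkene.

The single change between the two structures is the group on C4: a cyanomethyl group in the cyanomethyl member, a 1,3-dioxolan-2-yl group in the 1,3-dioxolan-2-yl member. In each member the left-hand side holds two molecules. One, the same in both, has C3 bearing a methyl group and triply bonded to N5, which carries a positive formal charge and is joined to the methylene carbon C8, with a negative one. The other is an alkene, its methylene end C6 doubly bonded to C4, which also bears a methyl group. The right-hand side of each reaction is one molecule with a five-membered ring and no formal charges. That side has two new bonds: C3-C6 forms and C8-C4 forms. C6-C4 drops to a single bond, and the carbon-nitrogen triple bond is a double bond on the right-hand side. The changed group sits on C4, an atom whose bonds change, on both sides; on the right-hand side C4 is a ring atom between C6 and C8. In the cyanomethyl member a methylene carbon links C4 to the cyano group; in the 1,3-dioxolan-2-yl member C4 bears the carbon between the two ring oxygen atoms.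

A reaction energy is, for both members, the difference between the separate, relaxed molecules of the two sides, left-hand side subtracted from right-hand side; lower means more negative or less positive, and a lower member is named only where the two differ by more than 1.0 kcal/mol; the reaction energies compared are electronic ones, from the single level B3LYP-D3(BJ)/def2-SVP; the same structures, those optimised in the gas phase, are used in both media. The cyanomethyl member has a reaction energy of -71.8 kcal/mol in the gas phase, the 1,3-dioxolan-2-yl member one of -72.9 kcal/mol; the two differ by 1.1 kcal/mol, with the 1,3-dioxolan-2-yl member the lower. In a conductor-like polarizable continuum model of acetonitrile the cyanomethyl member shows a reaction energy of -71.7 kcal/mol, the 1,3-dioxolan-2-yl member one of -72.4 kcal/mol; neither is named as the lower, since 0.7 kcal/mol is too close to call. The difference, the 1,3-dioxolan-2-yl member's reaction energy less the cyanomethyl member's, is itself a reaction energy: that of a formal exchange, the 1,3-dioxolan-2-yl member's reaction run forwards and the cyanomethyl member's run backwards. On going from the gas phase to the conductor-like model of acetonitrile the reaction energy of the cyanomethyl member shifts by +0.1 kcal/mol, the one of the 1,3-dioxolan-2-yl member by +0.5 kcal/mol; that takes the difference from -1.1 kcal/mol to -0.7 kcal/mol: a change of 0.4 kcal/mol. The count for this class covers 328 pairs built from 315 reactions: a pair's difference changes by a median of 0.4 kcal/mol, against 0.5 kcal/mol for a reaction energy alone, both as sizes; in eight pairs out of ten the change is 0.7 kcal/mol or less; of 225 pairs with a lower member in the gas phase, that member is still the lower in the conductor-like model of acetonitrile in 216, the other one in none, and the call is too close in 9; the pairs counted for the class include this pair. In the case of one more pair from this class, the difference in the conductor-like model of acetonitrile can be put equal to the one in the gas phase, a rule that is off by 0.7 kcal/mol or less eight times out of ten; the ranking is kept in 216 of 225 ranked pairs; single reaction energies are shifted more, but less than twice as much: 0.5 kcal/mol against 0.4 kcal/mol in the median; the accuracy of the continuum model is not what these counts test. Held against that rule, this pair's difference changes by 0.4 kcal/mol, within the rule's 0.7 kcal/mol; in the gas phase the lower reaction energy belongs to the 1,3-dioxolan-2-yl member; in the conductor-like model of acetonitrile the call is too close.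

How often such an estimate holds was counted on some computed cases of the class; for further cases it may hold less often.

On the same geometries the more reliable ωB97M-V/def2-TZVP gives gas-phase reaction energies of -78.8 kcal/mol for the cyanomethyl member and -79.3 kcal/mol for the 1,3-dioxolan-2-yl member.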